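The forecaster thought first of a ring of reacting atoms closing and opening in a single event, without an intermediate. The structures themselves say what has to happen. In the reactant `C[C:8]([O:6][C@@H:3](C1CCC1)[CH:7]=[CH2:1])=[CH2:2]` the oxygen O6 links the carbon C3, which bears a cyclobutyl group and the vinyl unit C7 and C1, to the carbon C8, which bears a methyl group and the methylene end C2. In the product `C[C:8](=[O:6])[CH2:2][CH2:1]/[CH:7]=[CH:3]\C1CCC1` C2-C1 is a new bond, O6-C3 is lost, O6 is the oxygen of a methyl ketone, and the double bond of the chain lies between C7 and C3.

For the barrier, the forecaster reasoned from a chair-like arrangement as the usual baseline. It expected the boat-like arrangement asked about here to cost extra through eclipsing and through poorer overlap across the forming bond. The methyl group on C8 was thought to help slightly by stabilising the developing carbonyl character. For the geometry, the forecaster argued that the cyclobutyl group on C3 would stabilise positive charge as the bond to oxygen stretches. It therefore expected a long carbon-oxygen distance alongside a carbon-carbon contact still some way from a bond. Such an arrangement, the forecaster judged, should lie about midway along the path in bond reorganisation.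

Geometry comes before energy. At the optimised saddle point the reacting atoms form a ring of six atoms in a boat shape. For the breaking bond, the path starts with O6-C3 at 1.43 Å at the reactant end of the path, and the saddle point has O6-C3 at 1.98 Å at the transition state. The forecast of 2.02 Å for O6-C3 is 0.04 Å longer than the calculated value and counts as a hit. The other end of the ring is the carbon-carbon contact, for which the optimised structure has C2-C1 at 2.44 Å, to be set beside C2-C1 at 1.54 Å at the product end of the path. On this distance, the blind forecast of 2.28 Å for C2-C1 at the transition state is 0.16 Å shorter than the calculated value.

Distances say only part of how far each bond has come, and bond orders supply the rest. A convention is needed: charges are IAO charges and bond orders are Wiberg bond orders in the IAO basis, at B3LYP-D3(BJ)/def2-SVP. The saddle point carries an O6-C3 bond order of 0.38 at the transition state and a C2-C1 bond order of 0.28. In terms of progress, O6-C3 has covered 59% of the way to its product bond order, while C2-C1 has covered 28% of the way to its product bond order. At the transition state, O6-C3 is further along than C2-C1. The four bonds that only change their order stand at intermediate values: the calculation finds a C8-O6 bond order of 1.37 at the transition state and a C3-C7 bond order of 1.35, then a C2-C8 bond order of 1.49 and a C7-C1 bond order of 1.57. Averaged over the pair, the two forming and breaking bonds have made 44% of their change in bond order on average. As to where the saddle point lies on the path, the blind forecast that the transition state would be central holds: this is a central transition state.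

What remains is the energy, and here too a convention applies: unless something else is named, an energy here is a free energy (harmonic, 1 atm) at ωB97M-V/def2-TZVP on geometries from B3LYP-D3(BJ)/def2-SVP in the gas phase, and a barrier is counted from the reactant at its lowest located minimum. The rearrangement as a whole has a -19.4 kcal/mol reaction energy in free energy (harmonic, 1 atm) between the separate, relaxed molecules of the two sides at ωB97M-V/def2-TZVP//B3LYP-D3(BJ)/def2-SVP in the gas phase. The height of the saddle point depends on the functional: with the saddle point and the minima on both sides kept as optimised at B3LYP-D3(BJ)/def2-SVP, the barrier in free energy (harmonic, 1 atm) above the reactant at its lowest located minimum in the gas phase comes to 27.7 kcal/mol at B3LYP-D3(BJ)/def2-SVP, 34.7 kcal/mol at M06-2X/6-311+G(d,p), 35.5 kcal/mol at M06-2X/def2-TZVP, 29.9 kcal/mol at PBE0-D3(BJ)/def2-TZVP and 34.5 kcal/mol at ωB97M-V/def2-TZVP. The blind forecast of 32.0 kcal/mol for the barrier in free energy (harmonic, 1 atm) above the reactant at its lowest located minimum at ωB97M-V/def2-TZVP//B3LYP-D3(BJ)/def2-SVP in the gas phase lies 2.5 kcal/mol under the calculated value.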